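Here is what I am handed: `O=C(c1cccc([C:8]#[N+:9][S-:7])c1)C(F)(F)F.Br[C:4]#[CH:5]>>O=C(c1cccc(-[c:8]2[n:9][s:7][cH:5][c:4]2Br)c1)C(F)(F)F`. The forecaster thought the end bearing sulfur looked highly reactive. The step drawn here, read from left to right, is a 1,3-dipolar cycloaddition of a nitrile sulfide to an alkyne. Partner A is `O=C(c1cccc([C:8]#[N+:9][S-:7])c1)C(F)(F)F`, which bears S7, C8 and N9, and partner B is `[CH:5]#[C:4]Br`, which bears C4 and C5.

I read the drawing before anything else. C8 sits on an aryl ring, and that ring also carries a trifluoroacetyl group. C8 is triple-bonded to N9, and N9 is joined to S7. N9 has a formal plus charge and S7 a formal minus charge. In the other molecule, C4 bears the bromine and C5 bears a hydrogen. Two bonds must form: C8-C4 and S7-C5. The product carries a five-membered ring.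

Now the forecaster's line of thought. It reasoned that the sulfur end would hold its negative charge loosely. The forecaster argued that the trifluoroacetyl group would pull electron density away from C8. It inferred that C8 would then be even more electrophilic. The forecaster concluded that the barrier should sit below what a simple alkyne and a sluggish dipole would show. It expected C8-C4 to be the shorter forming distance at the saddle point, because that bond would join the two most polarized atoms. S7-C5 should stay clearly longer, since a sulfur-carbon bond is inherently longer and the sulfur end should be softer. Both forming bonds should remain distant from their final lengths, with both partners only slightly bent. The forecaster concluded that the transition state should lie early.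

I have those commitments in front of me. Now the calculation, one item at a time.

What kind of path is this? The path has a single stage. The saddle point on it carries a single imaginary frequency of 375i cm-1.

Next, the height of the climb. Unless something else is named, an energy here is an electronic energy at ωB97M-V/def2-TZVP on geometries from B3LYP-D3(BJ)/def2-SVP in the gas phase, and a barrier is counted from the separated molecules. I split the climb into its parts. The 11.5 kcal/mol of electronic energy to distort partner A, the 10.6 kcal/mol of electronic energy to distort partner B and the electronic interaction energy of -15.3 kcal/mol between them add up to the barrier of 6.8 kcal/mol in electronic energy above the separated molecules at B3LYP-D3(BJ)/def2-SVP in the gas phase. The number I commit to for the height is a barrier of 10.4 kcal/mol in electronic energy above the separated molecules at ωB97M-V/def2-TZVP//B3LYP-D3(BJ)/def2-SVP in the gas phase. The blind forecast of 15.0 kcal/mol for the barrier in electronic energy above the separated molecules at ωB97M-V/def2-TZVP//B3LYP-D3(BJ)/def2-SVP in the gas phase came out 4.6 kcal/mol too high.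

The whole step then comes to a reaction energy in electronic energy between the separate, relaxed molecules of the two sides at ωB97M-V/def2-TZVP//B3LYP-D3(BJ)/def2-SVP in the gas phase that comes to -92.7 kcal/mol.

Now the geometry of the saddle point, one bond at a time. The carbon-carbon contact comes out as a C8-C4 distance of 2.40 Å at the transition state. The forecast of 2.25 Å for C8-C4 came out 0.15 Å too short, which counts as a hit.

I move to the sulfur side. The optimised structure has an S7-C5 distance of 2.68 Å. The forecast of 2.55 Å for S7-C5 came out 0.13 Å too short, which counts as a hit.

I check these against the finished ring, which has a C8-C4 distance of 1.45 Å at the product end of the path and an S7-C5 distance of 1.72 Å.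

Lengths alone leave me one step short, so I need a second measure. By bond order is meant the Wiberg bond order in the IAO basis, by charge the IAO charge, at B3LYP-D3(BJ)/def2-SVP. The two new contacts stand at a bond order of 0.20 for C8-C4 at the transition state and a bond order of 0.25 for S7-C5. The old multiple bonds stand at a bond order of 2.18 for C8-N9 and a bond order of 2.59 for C4-C5.

How far has each new bond come? C8-C4 has made 17% of its change in bond order, and S7-C5 has made 20% of its change in bond order. The two forming bonds have made 18% of their change in bond order on average. The blind forecast that the transition state would be early holds: the transition state is early.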